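The question: in the reaction `C1C[C:6](=[O+:2][O-:1])C1.Clc1ccccc1C[OH:3]>>Clc1ccccc1C[O:3][C:6]1([O:2][OH:1])CCC1`, which bonds are new on the product side, which are gone, and what sits at the reacting atoms?

As drawn, from left to right, this step is an addition of the O-H bond of a single water or alcohol molecule across a carbonyl oxide, computed in the gas phase.

C6, the central carbon of the carbonyl oxide, carries two methylene groups and a double bond to O2. O2 bears a formal positive charge and a single bond to O1, and O1 bears a formal negative charge. The carbon skeleton of this molecule is a four-membered ring. The other reactant, `[OH:3]Cc1ccccc1Cl`, is a benzyl alcohol. Its O3 carries H3 and a methylene group, and that methylene group stands on a benzene ring with a chlorine atom on the neighbouring ring carbon.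

The product side holds one molecule, `[OH:1][O:2][C:6]1([O:3]Cc2ccccc2Cl)CCC1`. The new C6-O3 bond forms between the alcohol oxygen and the central carbon of the carbonyl oxide. The O3-H3 bond breaks, H3 passes to the end oxygen of the carbonyl oxide, and O1-H3 forms. C6-O2 drops to a single bond. The formal charges on O2 and O1 are gone. O3 now links C6 to the benzylic methylene group, and C6 carries a hydroperoxide group through O2, with the former H3 on O1.

By reaction energy is meant the difference between the separate, relaxed molecules of the two sides; both levels are run on one set of geometries, from B3LYP-D3(BJ)/def2-SVP; the comparison is of electronic energies in the gas phase.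

This step's reaction energy is -46.3 kcal/mol at B3LYP/def2-SVP and -52.1 kcal/mol at B3LYP-D3(BJ)/def2-SVP: the reaction energy shifts by -5.8 kcal/mol.

Within the class, over 124 counted steps, the shift has its median at -4.9 kcal/mol; -6.9 kcal/mol to -2.9 kcal/mol holds eight of ten; among those counted, this step lies inside that span.

On a further step of the class, take 4.9 kcal/mol off its reaction energy at B3LYP/def2-SVP to estimate the one at B3LYP-D3(BJ)/def2-SVP, give or take 2.0 kcal/mol (how far that span reaches from its median); what the margin covers is the shift's spread among the counted steps, not the error of either level.

For this step the rule yields -46.3 kcal/mol less 4.9 kcal/mol, that is -51.2 kcal/mol, against -52.1 kcal/mol at B3LYP-D3(BJ)/def2-SVP; the two values lie 0.9 kcal/mol apart, inside the margin; without the median shift the two values lie 5.8 kcal/mol apart.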